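Take the structures as drawn: `c1cc([C:7]2=[CH:6][CH2:9][S:1][CH:3]=[CH:2]2)co1>>c1cc(/[C:7](=[CH:2]/[CH:3]=[S:1])[CH:6]=[CH2:9])co1`. On the left a six-membered ring holds S1, C3, C2, C7, C6 and C9, and a furan ring is attached to C7. C9 is the one saturated ring carbon, a methylene joined to S1 and C6. The furan-bearing C7 stands one atom away from C9, with C6 between them. On the right the sulfur ring is gone. S1-C9 breaks. S1-C3 rises to a double bond, C9-C6 rises to a double bond, and C7-C2 rises to a double bond. C6-C7 drops to a single bond, and C2-C3 drops to a single bond. The furan ring is drawn alike on both sides.

The step drawn here, read from left to right, is a six-electron ring opening of a 2H-thiopyran, in which the bond from sulfur to the saturated ring carbon breaks, to an open-chain thiocarbonyl compound with a cis middle double bond.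

Three things have to be known here. How high is the saddle point at the level where it was found? What do other levels give for it? How far does each of them stand from that value? The saddle point and the minima on both sides were optimised at B3LYP-D3(BJ)/def2-SVP in the gas phase, and each other level here is a single point on those geometries. Unless the sentence names something else, read every energy as electronic energy at B3LYP-D3(BJ)/def2-SVP in the gas phase and every barrier as measured from the reactant at its lowest located minimum.

The level of the optimisation itself returns a 22.5 kcal/mol barrier in electronic energy above the reactant at its lowest located minimum at B3LYP-D3(BJ)/def2-SVP in the gas phase. What does a single point say? The first one brings a 22.6 kcal/mol barrier in electronic energy above the reactant at its lowest located minimum at B3LYP/def2-SVP//B3LYP-D3(BJ)/def2-SVP in the gas phase. Is the basis set the thing to test? Changing it yields a 21.9 kcal/mol barrier in electronic energy above the reactant at its lowest located minimum at B3LYP/6-31G(d)//B3LYP-D3(BJ)/def2-SVP in the gas phase. A third single point comes to a 21.8 kcal/mol barrier in electronic energy above the reactant at its lowest located minimum at B3LYP-D3(BJ)/6-31G(d)//B3LYP-D3(BJ)/def2-SVP in the gas phase. A different functional is the next test, and it returns a 28.4 kcal/mol barrier in electronic energy above the reactant at its lowest located minimum at M06-2X/6-31G(d)//B3LYP-D3(BJ)/def2-SVP in the gas phase. Last stands a 28.2 kcal/mol barrier in electronic energy above the reactant at its lowest located minimum at M06-2X/6-311+G(d,p)//B3LYP-D3(BJ)/def2-SVP in the gas phase.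

Now the energy of the open-chain product against the ring. The level of the optimisation assigns the step a reaction energy that comes to 13.8 kcal/mol in electronic energy between the reactant and the product, each at its lowest located minimum at B3LYP-D3(BJ)/def2-SVP in the gas phase. The first two single points give a reaction energy that comes to 12.4 kcal/mol in electronic energy between the reactant and the product, each at its lowest located minimum at B3LYP/def2-SVP//B3LYP-D3(BJ)/def2-SVP in the gas phase and a reaction energy that comes to 10.5 kcal/mol in electronic energy between the reactant and the product, each at its lowest located minimum at B3LYP/6-31G(d)//B3LYP-D3(BJ)/def2-SVP in the gas phase. The third brings a reaction energy that comes to 11.9 kcal/mol in electronic energy between the reactant and the product, each at its lowest located minimum at B3LYP-D3(BJ)/6-31G(d)//B3LYP-D3(BJ)/def2-SVP in the gas phase. The remaining two levels give a reaction energy that comes to 16.7 kcal/mol in electronic energy between the reactant and the product, each at its lowest located minimum at M06-2X/6-31G(d)//B3LYP-D3(BJ)/def2-SVP in the gas phase and a reaction energy that comes to 16.7 kcal/mol in electronic energy between the reactant and the product, each at its lowest located minimum at M06-2X/6-311+G(d,p)//B3LYP-D3(BJ)/def2-SVP in the gas phase.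

That leaves the third question, how far each barrier stands from the value of the optimisation level. Taking the levels in the same order, with B3LYP-D3(BJ)/def2-SVP as the reference, B3LYP/def2-SVP//B3LYP-D3(BJ)/def2-SVP moves the barrier, counted from the reactant at its lowest located minimum, by no more than 0.1 kcal/mol, in electronic energy in the gas phase: the two values count as about the same. Next, with B3LYP-D3(BJ)/def2-SVP as the reference, B3LYP/6-31G(d)//B3LYP-D3(BJ)/def2-SVP moves the barrier, counted from the reactant at its lowest located minimum, by no more than 0.6 kcal/mol, in electronic energy in the gas phase: the two values count as about the same. For the third single point, with B3LYP-D3(BJ)/def2-SVP as the reference, B3LYP-D3(BJ)/6-31G(d)//B3LYP-D3(BJ)/def2-SVP moves the barrier, counted from the reactant at its lowest located minimum, by no more than 0.7 kcal/mol, in electronic energy in the gas phase: the two values count as about the same. Turning to the different functional, with B3LYP-D3(BJ)/def2-SVP as the reference, M06-2X/6-31G(d)//B3LYP-D3(BJ)/def2-SVP gives a barrier, counted from the reactant at its lowest located minimum, that is 5.9 kcal/mol higher, in electronic energy in the gas phase. Finally, with B3LYP-D3(BJ)/def2-SVP as the reference, M06-2X/6-311+G(d,p)//B3LYP-D3(BJ)/def2-SVP gives a barrier, counted from the reactant at its lowest located minimum, that is 5.7 kcal/mol higher, in electronic energy in the gas phase.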